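Read from the drawing, `COc1cccc[n:6]1.CO[CH2:8][Br:1]>>COc1cccc[n+:6]1[CH2:8]OC.[Br-:1]` has a methoxy group on the ring carbon next to N6, and C8 carries Br1 beside the oxygen of another methoxy group. N6 itself bears no substituent in the reactant. N6-C8 forms and C8-Br1 breaks in the same step. N6 carries a formal positive charge in the product, and Br1 stands alone as bromide. The step drawn here, read from left to right, is a Menshutkin-type alkylation of an azine at nitrogen by an alkyl halide.

How high is the barrier of this step, and what does that phrase name once the kind of energy and the starting point of the count are allowed to differ? Unless something else is named, an energy here is an electronic energy at ωB97M-V/def2-TZVP on geometries from B3LYP-D3(BJ)/ma-def2-SVP (with p functions on hydrogen) in a conductor-like polarizable continuum model of acetonitrile, and a barrier is counted from the separated molecules; the geometries were optimised in that medium too. On that convention the step has a barrier in electronic energy above the separated molecules at ωB97M-V/def2-TZVP//B3LYP-D3(BJ)/ma-def2-SVP (with p functions on hydrogen) in a conductor-like polarizable continuum model of acetonitrile that comes to 6.3 kcal/mol.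

What becomes of this figure when the motion of the nuclei enters at zero point? The same saddle point now carries a barrier in electronic energy with zero-point energy above the separated molecules at ωB97M-V/def2-TZVP//B3LYP-D3(BJ)/ma-def2-SVP (with p functions on hydrogen) in a conductor-like polarizable continuum model of acetonitrile that comes to 6.6 kcal/mol. And once thermal terms are counted? Next stands a barrier in enthalpy above the separated molecules at ωB97M-V/def2-TZVP//B3LYP-D3(BJ)/ma-def2-SVP (with p functions on hydrogen) in a conductor-like polarizable continuum model of acetonitrile that comes to 7.1 kcal/mol. What does the free energy make of the step? Here the calculation arrives at a barrier in free energy (harmonic, 1 atm) above the separated molecules at ωB97M-V/def2-TZVP//B3LYP-D3(BJ)/ma-def2-SVP (with p functions on hydrogen) in a conductor-like polarizable continuum model of acetonitrile that comes to 16.2 kcal/mol.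

Two choices inside the free energy remain open: the treatment of the low modes and the standard state. For the low modes, the figure is a barrier in free energy (low modes after Grimme, 1 atm) above the separated molecules at ωB97M-V/def2-TZVP//B3LYP-D3(BJ)/ma-def2-SVP (with p functions on hydrogen) in a conductor-like polarizable continuum model of acetonitrile that comes to 18.4 kcal/mol. The standard state names the reference condition, a stated pressure of gas or a stated concentration of solute, at which the free energy of each species is quoted. On a concentration reference the step shows a barrier in free energy (harmonic, 1 M) above the separated molecules at ωB97M-V/def2-TZVP//B3LYP-D3(BJ)/ma-def2-SVP (with p functions on hydrogen) in a conductor-like polarizable continuum model of acetonitrile that comes to 14.4 kcal/mol. The low-mode treatment on that same reference leads to a barrier in free energy (low modes after Grimme, 1 M) above the separated molecules at ωB97M-V/def2-TZVP//B3LYP-D3(BJ)/ma-def2-SVP (with p functions on hydrogen) in a conductor-like polarizable continuum model of acetonitrile that comes to 16.5 kcal/mol.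

From where is the barrier counted? The separated molecules are one zero, and the complex that the two partners form is another. From the complex, the saddle point has a barrier in electronic energy above the complex of the two partners at ωB97M-V/def2-TZVP//B3LYP-D3(BJ)/ma-def2-SVP (with p functions on hydrogen) in a conductor-like polarizable continuum model of acetonitrile that comes to 7.4 kcal/mol. The free energy on this zero gives a barrier in free energy (harmonic, 1 atm) above the complex of the two partners at ωB97M-V/def2-TZVP//B3LYP-D3(BJ)/ma-def2-SVP (with p functions on hydrogen) in a conductor-like polarizable continuum model of acetonitrile that comes to 9.7 kcal/mol. How far apart do the two zeros lie? Counted from the complex of the two partners the barrier in electronic energy at B3LYP-D3(BJ)/ma-def2-SVP (with p functions on hydrogen) in a conductor-like polarizable continuum model of acetonitrile is 1.5 kcal/mol higher than counted from the separated molecules. One caution: in a basis of this size each partner borrows the other's basis functions once the two are close, which lowers the complex and the transition state by a few kcal/mol against the separated molecules (basis-set superposition).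

That leaves the product end of the path. The step has a -16.5 kcal/mol reaction energy in electronic energy between the minima at the two ends of the path at ωB97M-V/def2-TZVP//B3LYP-D3(BJ)/ma-def2-SVP (with p functions on hydrogen) in a conductor-like polarizable continuum model of acetonitrile. The path has a -18.9 kcal/mol reaction energy in electronic energy between the minima at the two ends of the path at B3LYP-D3(BJ)/ma-def2-SVP (with p functions on hydrogen) in a conductor-like polarizable continuum model of acetonitrile.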